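This molecule has a pyridine ring joined by a single bond to the pyridine half of a fused bicycle, whose other half is a pyrimidine. An amine nitrogen and a methylene link that bicycle to a fluorinated benzene ring fused to an oxygen-bearing ring.

`n1[cH:7][c:6]([c:9]2c(c1NC[C@@H]1Cc3cc(ccc3O1)F)cnc[n:10]2)-[c:2]1[c:5]([CH3:3])ncc[cH:1]1`

The bond to watch is C2-C6, which joins the lone pyridine to the bicycle. The motion is a turn around the bond between two aromatic rings, through the plane. Around C2-C6, C1 bears a hydrogen, C5 bears a methyl group, C7 bears a hydrogen and C9 belongs to a fused ring. The pyridine nitrogen lies next to C5. Going through the plane brings C5 past C7 and C1 past C9. You can set the benzene end aside for now: the fluorine, the ring oxygen and the stereocentre all lie far from the moving bond. The origin of coordinates and energies is OrbMol v2 (a neural network potential). The forecast came first, from the drawing alone.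

The forecaster took the methyl on C5 pressing against the hydrogen on C7 as the main trouble in the passage, much as in a biaryl with a single ortho methyl, and reasoned that the bond angles had to splay and the central bond had to stretch to relieve it. On the other side, H1 pointed toward C9 and N10, and the forecaster saw no hydrogen meeting hydrogen there, only a lone pair on N10 that offered H1 a weak attraction. That side was judged almost free of strain, perhaps even a small help. Flattening also won back some conjugation across the bond, but both rings were electron-poor, and the gain was thought to be modest. The forecaster started from the cost of flattening a plain biaryl with a single ortho methyl and took a little off for the friendly contact between H1 and N10. For the starting shape, the methyl group argued for a strong twist, yet the forecaster stopped short of perpendicular, since leftover conjugation and the small H1 side allowed some tilt, and the open nitrogen side hinted at slightly less twist still.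

Now for the calculation, which followed the same turn from one minimum over the saddle point to the next minimum. The potential was fitted to ωB97M-V with def2-TZVPD. Before the turn the twist about C2-C6 is about 60°, at the saddle point 1°, after the turn about 60°. The torsion C5-C2-C6-C9 measures 180° at the saddle point. Where C5 passes C7, H3···H7 closes to 1.90 Å in the transition structure, and where C1 passes C9, H1···N10 closes to 2.01 Å in the transition state. C2-C6 is 1.51 Å in the transition structure, against 1.48 Å before the turn and 1.48 Å after the turn. The angle C2-C6-C9 is 122° before the turn, 125° in the transition structure and 122° after the turn.

The scale is gas-phase electronic energy, from the first minimum. The end lies at 0.8 kcal/mol against the start, which counts as level. The passage carries an 11.8 kcal/mol barrier. The barrier is that of a single initial conformer. The forecast of 6.2 kcal/mol for the barrier ended up 5.6 kcal/mol too low. For the twist at the start the guess stood at 61°, about 1° too wide. Only this passage was computed, not the one that brings C5 past C9.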